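The question concerns this structure: `N(CC(Nc1nonc1C)=O)(c1ccccc1)[CH2:1][C:6](=[O:4])[NH:5][c:3]1non[c:2]1C`. Start at the methyl group on the unlabelled oxadiazole ring and follow the chain through an amide link and a methylene to a tertiary nitrogen bearing a phenyl ring. The methylene C1 leads from that nitrogen to the carbonyl carbon C6, which holds O4 and is bonded to N5. N5 carries H5 and C3 of a second oxadiazole ring, whose neighbouring carbon C2 holds a methyl group. The moving part is C6-N5. No bond forms or breaks: this is a rotation about the bond from carbon to nitrogen in an N-aryl amide. How high is the barrier for this turn, and where does its end lie against its start? The neural network potential OrbMol v2 produced energies and geometries.

The forecaster began from the C6-N5 link, a secondary amide, and reasoned that turning it broke the overlap between the nitrogen lone pair and the carbonyl. The electron-poor oxadiazole ring on N5 already drew on that lone pair, so the start had less amide resonance to lose, and the saddle point left the pair available to the ring; this placed the barrier a little under that of an ordinary amide, near a simple anilide. In the start the forecaster saw C3 on the oxygen side and H5 toward the methylene, where H5 could make a weak contact with the tertiary nitrogen and perhaps with the ring nitrogen beside C3. The end put H5 beside O4 and pushed the ring toward C1 and its bulky anilino group, which lost that contact and added strain and a poorer dipole alignment. The methyl on C2 worsened the crowding and forced some ring twist, so the forecaster placed the end clearly above the start. At the transition state it pictured C6-N5 stretched by the loss of double-bond character, with N5 pyramidalised.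

C3 and H5 trade places: C3 is on the side of O4 in the first minimum, H5 in the second minimum. The dihedral angle O4-C6-N5-H5 runs from about -170° in the first minimum to 75° at the saddle point and to about 0° in the second minimum. The torsion angle O4-C6-N5-C3 reads -57° at the transition state, against about -5° in the first minimum and about -175° in the second minimum. At the transition state both groups on N5 lean toward O4, one on each face of the carbonyl plane. C6-N5 is 1.36 Å in the first minimum, 1.45 Å in the transition structure and 1.38 Å in the second minimum. The guess of 1.43 Å for the axis at the transition state was 0.02 Å too short. At the saddle point C6-C1 reads 1.51 Å; it is 1.53 Å in the first minimum and 1.52 Å in the second minimum. In the first minimum C6-O4 is 1.21 Å, at the transition state 1.20 Å, in the second minimum 1.21 Å. The group joined through C3-N5 turns as well: the tilt about C3-N5, counted from flat, moves from about 50° through about 30° at the saddle to about 15°.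

Barriers count from the first minimum, as gas-phase electronic energy, unless noted. The calculation gives a barrier of 16.7 kcal/mol in electronic energy. The path began from a single starting conformer. For the barrier in electronic energy the forecast stood at 15.0 kcal/mol, 1.7 kcal/mol too low. The same turn costs a barrier of 15.6 kcal/mol in free energy at 298 K, low modes treated after Grimme. The step ends 1.4 kcal/mol above its start in electronic energy. On the end minus the start in electronic energy the forecaster said 4.0 kcal/mol, which is 2.6 kcal/mol too high. In free energy at 298 K, end minus start is 0.4 kcal/mol. The profile also holds a return barrier of 15.3 kcal/mol in electronic energy. The potential imitates ωB97M-V with def2-TZVPD. At the saddle point the total of the bond angles around N5 comes to about 340°; it is 359° in the first minimum and 360° in the second minimum. Only one of the two ways over the top was computed.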